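Read from `[CH:1]#[N+:9][NH-:8].C[C:2]#[C:6]C#N>>C[c:2]1[cH:1][n:9][nH:8][c:6]1C#N`, the bonds to be made are C1-C2 and N8-C6, and no bond has to be broken outright. The step drawn here, read from left to right, is a 1,3-dipolar cycloaddition of a nitrile imine to an alkyne. The nitrile imine `[CH:1]#[N+:9][NH-:8]` is a chain of three heavy atoms, C1, N9 and N8. C1 bears one hydrogen and is joined to N9 by a triple bond. N9 bears no hydrogen and carries a formal positive charge. N8 is joined to N9 by a single bond, bears one hydrogen and carries a formal negative charge. The two formal charges stand on neighbouring atoms, and the molecule as a whole is neutral. The alkyne `C[C:2]#[C:6]C#N` has its triple bond between C2 and C6. C2 bears a methyl group and C6 bears a cyano group. The triple bond inside the cyano group carries no label and is drawn the same on both sides of the reaction. C1 and N8, the two ends of the chain, are the atoms that bond to the alkyne: C1 bonds to C2, the carbon with the methyl group, and N8 bonds to C6, the carbon with the cyano group. At the saddle point the reacting atoms C1, C2, C6, N8 and N9 form a ring of five atoms. With the bonds of the product drawn as localised, C1-N9 drops to a double bond and C2-C6 drops to a double bond, and N9-N8 is drawn as a single bond. The product `C[c:2]1[cH:1][n:9][nH:8][c:6]1C#N` is a pyrazole with a new five-membered ring and no formal charges: C2 bears the methyl group, C6 the cyano group, C1 and N8 one hydrogen each, and N9 none. B3LYP-D3(BJ)/def2-SVP for energies, geometries and harmonic frequencies alike, ideal gases at 298.15 K and 1 atm each; in this class two molecules meet at the saddle point, and barriers count from the separated molecules. A Gibbs free energy of activation adds to the electronic barrier the changes in zero-point energy, thermal enthalpy and, times minus the temperature, entropy. In electronic energy 5.9 kcal/mol, in free energy 17.4 kcal/mol: this reaction's correction comes to +11.5 kcal/mol. The entropy term alone comes to +10.8 kcal/mol: at the saddle point two molecules move as one unit, and free motion has turned into vibration. 108 reactions counted for the class: a median correction of +12.3 kcal/mol, four in five between +11.3 kcal/mol and +13.9 kcal/mol; here it lies inside that range. For a further reaction of the class: its electronic barrier plus 12.3 kcal/mol, margin 1.6 kcal/mol: enough in at least four of five counted reactions. 5.9 kcal/mol plus 12.3 kcal/mol makes 18.2 kcal/mol; computed: 17.4 kcal/mol; the gap, 0.8 kcal/mol, lies inside the margin.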